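Bonds to sort out, labels as in `[c:5]1c2c(c(F)c(O)c1OC[CH:2]=[CH2:9])oc1c3c(oc(c12)=O)cc(c(c3)C)C>>Oc1c(c2c([c:5]3[CH2:9][CH:2]COc13)c1c(o2)c2cc(c(C)cc2oc1=O)C)F`. One bond forms, C9-C5, and none breaks. C9-C2 is a double bond in the reactant and becomes single in the product. The drawing shows a closure of a six-membered ring by an aryl radical at an allyl group.

What sits around the reacting atoms? C5 is the radical carbon of the aryl ring and carries no hydrogen. One ring neighbour of C5 bears the allyl oxygen, and the other is a ring-fusion carbon. Beside the oxygen-bearing ring carbon comes the hydroxy group, and beyond that the fluorine. C2 is the inner alkene carbon, attached to the methylene next to the oxygen, and C9 is the terminal methylene. In the product, C2 is the radical carbon, inside the new ring.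

Questions for later me: how close are C9 and C5 in the transition state, and how far has C9-C2 changed there? What is the barrier, and where does the step finish?

The transition state has C9-C5 at 2.38 Å at the saddle and a C9-C2 distance of 1.34 Å in the transition structure. For comparison, the reactant has a C9-C2 separation of 1.32 Å at the path's reactant end. The product has C9-C5 at 1.51 Å at the end of the path and a C9-C2 distance of 1.48 Å at the path's product end.

Now the energies. For these notes, barriers count from the path's first minimum, as gas-phase electronic energy. OrbMol v2 (a neural network potential) supplied both energies and geometries. The ring closure comes with a 4.6 kcal/mol barrier. And the finish? The calculation arrives at a reaction energy that comes to -42.4 kcal/mol from the first minimum to the last. The path began from one starting conformer. The potential approximates ωB97M-V with def2-TZVPD.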